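What sits on or next to the reacting atoms in `C[C:2]1=[CH:9][CH2:10][CH:1]=[C:7](C(F)(F)F)[CH2:11]1>>C[c:2]1[cH:9][cH:10][cH:1][c:7](C(F)(F)F)[cH:11]1.[H][H]`? The hydrogens H10 and H11 stand on the ring methylene carbons C10 and C11. The neighbours of C10 are C9 and C1, each with one hydrogen. The neighbours of C11 are C2, which carries the methyl group, and C7, which carries the trifluoromethyl group. The step drawn here, read from left to right, is a loss of dihydrogen from a cyclohexa-1,4-diene to an arene. The drawing settles which bonds must change: H10-H11 forms, while H10-C10 and C11-H11 break. What has to be known next is what that change costs.

The forecaster reasoned that the two carbon-hydrogen bonds would be largely broken at the saddle point, while the new bond between the hydrogens would be partly formed. The departing hydrogens should also have to bend toward each other, and that bending should resist the flattening of the ring. The forecaster thought the methyl and trifluoromethyl groups would roughly cancel, and it reasoned that the barrier would stay close to that of the unsubstituted diene. The forecaster judged that the gain from forming the arene would nearly balance the bond changes, and it concluded that the net energy would lie downhill.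

Before any number can test this, its footing has to be stated. Unless something else is named, an energy here is an electronic energy at ωB97M-V/def2-TZVP on geometries from B3LYP-D3(BJ)/def2-SVP in the gas phase, and a barrier is counted from the minimum at the reactant end of the path. How high is the saddle point on that footing? The calculation gives a 51.6 kcal/mol barrier in electronic energy above the minimum at the reactant end of the path at ωB97M-V/def2-TZVP//B3LYP-D3(BJ)/def2-SVP in the gas phase. The blind forecast of 46.0 kcal/mol for the barrier in electronic energy above the minimum at the reactant end of the path at ωB97M-V/def2-TZVP//B3LYP-D3(BJ)/def2-SVP in the gas phase lies 5.6 kcal/mol under the calculated value.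

But is a bare electronic energy the barrier anyone wants? Which number stands once zero-point energy is counted? The step has a 47.0 kcal/mol barrier in electronic energy with zero-point energy above the minimum at the reactant end of the path at ωB97M-V/def2-TZVP//B3LYP-D3(BJ)/def2-SVP in the gas phase. For enthalpy it shows a 46.6 kcal/mol barrier in enthalpy above the minimum at the reactant end of the path at ωB97M-V/def2-TZVP//B3LYP-D3(BJ)/def2-SVP in the gas phase. The free energy of activation is the free-energy difference between the saddle point and the reactant minimum, the quantity that enters the rate of the step. Here the harmonic treatment yields a 47.4 kcal/mol barrier in free energy (harmonic, 1 atm) above the minimum at the reactant end of the path at ωB97M-V/def2-TZVP//B3LYP-D3(BJ)/def2-SVP in the gas phase. The other standard state brings a 47.4 kcal/mol barrier in free energy (harmonic, 1 M) above the minimum at the reactant end of the path at ωB97M-V/def2-TZVP//B3LYP-D3(BJ)/def2-SVP in the gas phase. Does the handling of the low modes change the answer? That treatment yields a 47.3 kcal/mol barrier in free energy (low modes after Grimme, 1 atm) above the minimum at the reactant end of the path at ωB97M-V/def2-TZVP//B3LYP-D3(BJ)/def2-SVP in the gas phase. Its other standard state brings a 47.3 kcal/mol barrier in free energy (low modes after Grimme, 1 M) above the minimum at the reactant end of the path at ωB97M-V/def2-TZVP//B3LYP-D3(BJ)/def2-SVP in the gas phase.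

The same question can be put to the level that made the geometries. Going from electronic energy to electronic energy with zero-point energy at B3LYP-D3(BJ)/def2-SVP in the gas phase lowers the barrier, counted from the minimum at the reactant end of the path, by 4.6 kcal/mol. Going from electronic energy to enthalpy at B3LYP-D3(BJ)/def2-SVP in the gas phase lowers the barrier, counted from the minimum at the reactant end of the path, by 5.0 kcal/mol. Going from electronic energy to free energy (harmonic, 1 atm) at B3LYP-D3(BJ)/def2-SVP in the gas phase lowers the barrier, counted from the minimum at the reactant end of the path, by 4.2 kcal/mol.

A sceptic must also ask what other levels say about the same structures. On the geometries optimised at B3LYP-D3(BJ)/def2-SVP, the saddle point's and those of the minima on both sides, the barrier in electronic energy above the minimum at the reactant end of the path in the gas phase comes to 48.0 kcal/mol at B3LYP-D3(BJ)/def2-SVP, 52.6 kcal/mol at M06-2X/def2-TZVP, 53.1 kcal/mol at ωB97X-D/6-311+G(d,p), 52.8 kcal/mol at ωB97X-D/def2-SVP and 51.6 kcal/mol at ωB97M-V/def2-TZVP. Each can be set against the level of the geometries. In electronic energy in the gas phase, the change from B3LYP-D3(BJ)/def2-SVP to M06-2X/def2-TZVP//B3LYP-D3(BJ)/def2-SVP raises the barrier, counted from the minimum at the reactant end of the path, by 4.6 kcal/mol. In electronic energy in the gas phase, the change from B3LYP-D3(BJ)/def2-SVP to ωB97X-D/6-311+G(d,p)//B3LYP-D3(BJ)/def2-SVP raises the barrier, counted from the minimum at the reactant end of the path, by 5.1 kcal/mol. In electronic energy in the gas phase, the change from B3LYP-D3(BJ)/def2-SVP to ωB97X-D/def2-SVP//B3LYP-D3(BJ)/def2-SVP raises the barrier, counted from the minimum at the reactant end of the path, by 4.8 kcal/mol.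

One question remains: where does the step lead? The step has a reaction energy of 3.6 kcal/mol in electronic energy between the minima at the two ends of the path at ωB97M-V/def2-TZVP//B3LYP-D3(BJ)/def2-SVP in the gas phase. The geometry's own method has a reaction energy of 0.4 kcal/mol in electronic energy between the minima at the two ends of the path at B3LYP-D3(BJ)/def2-SVP in the gas phase. The blind forecast of -3.0 kcal/mol for the reaction energy in electronic energy between the minima at the two ends of the path at ωB97M-V/def2-TZVP//B3LYP-D3(BJ)/def2-SVP in the gas phase lies 6.6 kcal/mol under the calculated value.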